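Student: How high is the barrier when `C#CC(C)CC(C)=O` splits into `C=CC` and `C#CC(C)=O`, and what does the saddle point look like?

Let me begin with what a forecaster could see before any number existed, and what it could not. It had the drawn structures, the list of bonds that change, and the questions to be answered. It had no energy, no length and no bond order. The labelled reaction is `C#[C:7][CH:5](C)[CH2:6][C:4](C)=O>>C[CH:5]=[CH2:6].C#[C:7][C:4](C)=O`. In the reactant, C7 of the alkyne sits on C5, C5 is bonded to C6, and C6 is bonded to the carbonyl carbon C4. In the products, C7 sits on C4. So C4-C7 forms, C4-C6 breaks, C7-C5 breaks, and C5-C6 rises to a double bond. The four reacting atoms make a ring of four atoms at the transition state.

The forecaster reasoned that nothing in the reactant would make this exchange cheap. It reasoned that no hydrogen is handed over and that no lone pair could help push the electrons round. It thought that the alkyne carbon would have to bend and bridge two carbons at once. A shift of a carbon group of this kind was expected to be electronically unfavourable, so the forecaster expected a cost like that of a thermal bond homolysis. The forecaster argued that the carbonyl group at C4 and the alkyne at C7 could spread out some of the character that builds up, and that the methyl group on C5 should help the new alkene mildly. These helps were expected to trim the barrier without removing its essential cost. On the look of the saddle point, the forecaster reasoned that one strong carbon-carbon bond would be traded for another plus an alkene (a miscount, since both C4-C6 and C7-C5 break), so it expected no strong pull to either side. The migrating C7 should therefore stand about equally distant from its old and its new partner, with the breaking bond guessed slightly the longer of the two.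

The saddle point and the energies are the RGD1 data set's: electronic energies at B3LYP-D3/TZVP in the gas phase, each side as the set optimised it, each molecule on its own. The set assigned the saddle point to this reaction with a trained classifier and reports no path followed from it at a DFT level. Bond orders (Wiberg, IAO basis) and IAO charges are ours, at B3LYP-D3(BJ)/def2-SVP on the set's geometries.

Take the geometry before the energies. For the new bond, the optimised saddle point has C4-C7 at 1.68 Å at the transition state. On that distance, the forecast of 2.05 Å for C4-C7 was 0.37 Å too long. The bond that C7 gives up comes next, and the same structure shows C7-C5 at 2.05 Å. The forecast of 2.10 Å for C7-C5 was 0.05 Å too long, which counts as a hit. The third bond of the ring can be set beside the new one: C4-C7 at the transition state, 1.68 Å, and C4-C6, 1.70 Å, are about the same.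

Now ask how far each bond has come in bond order. For the two bonds at C7: C4-C7 has made 67% of its change in bond order at the transition state, and C7-C5 has made 68% of its change in bond order. The bond between C4 and C6 has its own share: C4-C6 has made 27% of its change in bond order. On average the three forming and breaking bonds stand at 54% of their change in bond order. As to where that places the saddle point between the two sides, the blind forecast that the transition state would be central holds: the transition state is central.

The energies are left. Between reactant and separate products the calculation finds a reaction energy of 26.0 kcal/mol. For the back reaction there is a 55.9 kcal/mol reverse barrier above the separate products. Your first question is answered by a barrier above the reactant that comes to 81.9 kcal/mol. Against this number, the blind forecast of 58.0 kcal/mol for the barrier was 23.9 kcal/mol too low.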